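Let us begin with what the forecaster could see, and what not. On the board stood the two drawn molecules, the list of bonds that change, the method and the question. No energy, no length and no bond order of the calculation was on view. Here is the step itself: `CC[c:3]1o[cH:7][cH:4][cH:8]1.C[N:5]=[O:1]>>CC[C@@:3]12O[C@@H:7]([CH:4]=[CH:8]1)[N:5](C)[O:1]2`. To fix the names, partner A is `CC[c:3]1[cH:8][cH:4][cH:7]o1`, which bears C3, C4, C7 and C8, and partner B is `C[N:5]=[O:1]`, which bears O1 and N5.

We read the drawing before anything else. Partner A is a five-membered ring with one oxygen atom in it, and C3 carries the ethyl group while C7 carries a hydrogen. Partner B is a nitrogen-oxygen double bond with a methyl group on N5. C7-N5 forms and C3-O1 forms, so a new ring closes and the ring oxygen of partner A ends up as a bridge across it. In the drawn product C4-C8 rises to a double bond, while C7-C4 drops to a single bond, C8-C3 drops to a single bond and N5-O1 drops to a single bond. At the saddle point the reacting atoms make a ring of six, and the arrangement we are asked about is the exo one.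

Now the forecast. The forecaster reasoned that the filled pi orbital of partner A would meet the empty orbital of partner B. It reasoned that N5 should be the electrophilic end of the nitroso group. The forecaster thought that the ethyl group on C3 would push the weight of the filled orbital toward C7. The forecaster concluded that the contact between C7 and N5 should be the stronger one, and that C7-N5 would be the shorter of the two new bonds at the saddle point. For the barrier, the forecaster argued that the nitroso group should react readily. It expected the cost of disturbing the ring of partner A and of bringing two molecules into one to add to the free energy. The forecaster judged that both new bonds would still be long, and that the saddle point should therefore lie midway along the path.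

We turn to the optimised saddle point, bond by bond. On the nitrogen side the geometry has C7-N5 measuring 1.79 Å at the transition state. The forecast of 2.10 Å for C7-N5 is 0.31 Å longer than the calculated value. On the oxygen side, at the carbon that bears the ethyl group, we find C3-O1 measuring 2.12 Å. For this second contact, the forecast of 2.40 Å for C3-O1 is 0.28 Å longer than the calculated value.

How much does the climb cost? A word on conventions: the level is ωB97M-V/def2-TZVP//B3LYP-D3(BJ)/def2-SVP in the gas phase and the energies are given in free energy (harmonic, 1 M), unless something else is named; a barrier is counted from the separated molecules. With that settled, the calculation yields a 32.6 kcal/mol barrier in free energy (harmonic, 1 M) above the separated molecules at ωB97M-V/def2-TZVP//B3LYP-D3(BJ)/def2-SVP in the gas phase. On the height of the climb, the blind forecast of 24.0 kcal/mol for the barrier in free energy (harmonic, 1 M) above the separated molecules at ωB97M-V/def2-TZVP//B3LYP-D3(BJ)/def2-SVP in the gas phase lies 8.6 kcal/mol under the calculated value.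

What remains is where along the path the saddle point lies, and for that we need bond orders. Let us agree that by bond order is meant the Wiberg bond order in the IAO basis, by charge the IAO charge, at B3LYP-D3(BJ)/def2-SVP. For the nitrogen contact, C7-N5 has made 63% of its change in bond order at the transition state. For the oxygen contact, C3-O1 has made 37% of its change in bond order. Across the pair, the two forming bonds have made 50% of their change in bond order on average. As to its position, the blind forecast that the transition state would be central holds: the saddle point is central.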